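I start with what is drawn. Here is the propanoyl member: `CCC(=O)[C:4](=[CH2:3])[CH2:8][N+:6](C)(C)[O-:2]`. Here is the ethoxy member: `CCO[C:4](=[CH2:3])[CH2:8][N+:6](C)(C)[O-:2]`. In both, C4 carries the varied group. C3 is the methylene end of the double bond to C4. C8 is the other carbon on C4, and it holds N6. N6 is formally positive and bears two methyl groups and O2, which is formally negative. I write the step out: `CCC(=O)[C:4](=[CH2:3])[CH2:8][N+:6](C)(C)[O-:2]>>CCC(=O)[C:4]([CH2:3][O:2][N:6](C)C)=[CH2:8]`. The ethoxy member changes the same bonds: `CCO[C:4](=[CH2:3])[CH2:8][N+:6](C)(C)[O-:2]>>CCO[C:4]([CH2:3][O:2][N:6](C)C)=[CH2:8]`. C3-O2 forms. C8-N6 breaks. C3-C4 drops to a single bond, and C4-C8 rises to a double bond. So where does the change sit? C4 is an end of neither C3-O2 nor C8-N6. It stands next to C3 and next to C8.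

What would one expect from the structures alone? The forecaster reasoned that the attack of O2 would profit from an electrophilic C3. It expected the propanoyl carbonyl to make C3 receptive to a nucleophile. It expected the same carbonyl to take up negative charge from the allyl unit. It reasoned that the ethoxy oxygen would push density onto C3 and repel the incoming O2. It expected the propanoyl member to have the lower barrier and it guessed a size for the gap.

Unless the sentence names something else, read every energy as electronic energy at ωB97M-V/def2-TZVP on geometries from B3LYP-D3(BJ)/def2-SVP in the gas phase and every barrier as measured from the reactant at its lowest located minimum. The blind forecast that the propanoyl member would have the lower barrier holds: the barrier in electronic energy above the reactant at its lowest located minimum at ωB97M-V/def2-TZVP//B3LYP-D3(BJ)/def2-SVP in the gas phase for the propanoyl member, 17.3 kcal/mol, is lower than that for the ethoxy member, 28.3 kcal/mol. On the size of the gap, the blind forecast of 3.0 kcal/mol for the gap by which the propanoyl member would lie below the other, both barriers taken in electronic energy above the reactant at its lowest located minimum at ωB97M-V/def2-TZVP//B3LYP-D3(BJ)/def2-SVP in the gas phase, came out 8.0 kcal/mol too small. In the calculation, the barrier in electronic energy above the reactant at its lowest located minimum at ωB97M-V/def2-TZVP//B3LYP-D3(BJ)/def2-SVP in the gas phase of the ethoxy member lies 11.0 kcal/mol above that of the propanoyl member.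

I want the transition states of both members next. By bond order is meant the Wiberg bond order in the IAO basis, at B3LYP-D3(BJ)/def2-SVP. I ask about C3-O2 now, the bond closing onto the methylene end. The share of its change in bond order that C3-O2 has made at the transition state of the ethoxy member, 35%, is smaller than that at the transition state of the propanoyl member, 41%. Now C8-N6, the breaking bond. The share of its change in bond order that C8-N6 has made at the transition state of the propanoyl member, 45%, is smaller than that at the transition state of the ethoxy member, 70%. I set the two bonds against each other inside each member. At the transition state of the propanoyl member, C8-N6 and C3-O2 are about equally far along; at the transition state of the ethoxy member, C3-O2 is less advanced than C8-N6. How evenly do the two bonds change? The synchronicity at the transition state of the propanoyl member, 0.96, is larger than that at the transition state of the ethoxy member, 0.66. I take both bonds at once. The mean share of their change in bond order that the two forming and breaking bonds have made at the transition state of the ethoxy member, 52%, is larger than that at the transition state of the propanoyl member, 43%. And the place of the saddle point on the path? The transition state is central in both members.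

Where does each step end? The propanoyl member has a reaction energy of -10.6 kcal/mol in electronic energy between the reactant and the product, each at its lowest located minimum at ωB97M-V/def2-TZVP//B3LYP-D3(BJ)/def2-SVP in the gas phase for the propanoyl member. The ethoxy member has a reaction energy of -11.6 kcal/mol in electronic energy between the reactant and the product, each at its lowest located minimum at ωB97M-V/def2-TZVP//B3LYP-D3(BJ)/def2-SVP in the gas phase for the ethoxy member. I check the barriers once again. Computed a second way, the barrier in electronic energy above the reactant at its lowest located minimum at B3LYP-D3(BJ)/def2-SVP in the gas phase for the ethoxy member, 14.8 kcal/mol, is higher than that for the propanoyl member, 10.0 kcal/mol.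

Does the progress of C8-N6 at the transition state go along with the barrier here?

In this pair the lower barrier in electronic energy above the reactant at its lowest located minimum at ωB97M-V/def2-TZVP//B3LYP-D3(BJ)/def2-SVP in the gas phase goes with the smaller share of its change in bond order that C8-N6 has made at the transition state.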